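I start with what is drawn. One partner is `O=[N+]([O-])c1ccc([N:8]=[N+:3]=[N-:9])cc1`. N8 is the azide nitrogen bonded to the aryl ring, and that ring carries a nitro group para to N8. N3 is the middle nitrogen of the chain. N9 is the terminal nitrogen, and it bears no group at all. The other partner is `FC(F)C[C:5]#[CH:2]`. C2 is the alkyne carbon that carries the hydrogen. C5 is the alkyne carbon that carries the difluoroethyl group, joined through its methylene end. So each molecule offers two reacting ends, and one of the ends on each side has a group attached. That gives me a fork with two branches.

I write the one branch down: `O=[N+]([O-])c1ccc([N:8]=[N+:3]=[N-:9])cc1.FC(F)C[C:5]#[CH:2]>>O=[N+]([O-])c1ccc(-[n:8]2[n:3][n:9][cH:2][c:5]2CC(F)F)cc1`. Here N8-C5 forms and N9-C2 forms. The difluoroethyl group lands on the ring carbon bonded to the nitrogen with the aryl ring. I call this the substituted carbon at substituted nitrogen path.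

I write the other branch down: `O=[N+]([O-])c1ccc([N:8]=[N+:3]=[N-:9])cc1.FC(F)C[C:5]#[CH:2]>>O=[N+]([O-])c1ccc(-[n:8]2[n:3][n:9][c:5](CC(F)F)[cH:2]2)cc1`. Here N8-C2 forms and N9-C5 forms. C2 now stands between N8 and C5 in the ring. I call this the substituted carbon at terminal nitrogen path. Either product has a five-membered ring of three nitrogens and two carbons.

Now the forecaster's reasoning. The forecaster reasoned that the nitro group would pull electron density out of the azide. It thought that the fluorines would leave the triple bond only mildly perturbed. These two effects should give a small bias between the orientations. The forecaster reasoned that C5 would have to approach N8 on the substituted nitrogen path. The chain would then sit next to the aryl ring, and the two should get in each other's way. The forecaster thought that the polarization of the orbitals would favour N9 bonding to C2; it judged that the fluorinated chain would damp this preference. The forecaster argued that the contact between chain and ring should tip the balance. The forecaster expected that the substituted carbon at terminal nitrogen path would have the lower barrier.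

Here the level is ωB97M-V/def2-TZVP//B3LYP-D3(BJ)/def2-SVP in the gas phase, energies are told in electronic energy and a barrier is measured from the separated molecules, save where something else is named. The blind forecast that the substituted carbon at terminal nitrogen path would have the lower barrier does not hold: the barrier in electronic energy above the separated molecules at ωB97M-V/def2-TZVP//B3LYP-D3(BJ)/def2-SVP in the gas phase on the substituted carbon at terminal nitrogen path, 19.9 kcal/mol, and that on the substituted carbon at substituted nitrogen path, 19.8 kcal/mol, are about the same.

I go to the saddle points and ask how far each new bond has come. By bond order is meant the Wiberg bond order in the IAO basis, at B3LYP-D3(BJ)/def2-SVP. I take the substituted nitrogen branch. N8-C5 has made 20% of its change in bond order at the transition state of the substituted carbon at substituted nitrogen path, and N9-C2 has made 26% of its change in bond order.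

I move to the terminal nitrogen branch. N8-C2 has made 21% of its change in bond order at the transition state of the substituted carbon at terminal nitrogen path, and N9-C5 has made 24% of its change in bond order. At the transition state of the substituted carbon at terminal nitrogen path, N9-C5 and N8-C2 are about equally far along.

I set the two barriers side by side. The barrier in electronic energy above the separated molecules at ωB97M-V/def2-TZVP//B3LYP-D3(BJ)/def2-SVP in the gas phase of the substituted carbon at substituted nitrogen path and that of the substituted carbon at terminal nitrogen path lie 0.1 kcal/mol apart, which counts as about the same. The substituted carbon at substituted nitrogen path and the substituted carbon at terminal nitrogen path lie too close to name a winner.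

What sets the two transition states apart? Where do they stand on their paths? The transition state is early in both paths. How far have the new bonds come on average? The mean share of their change in bond order that the two forming bonds have made at the transition state of the substituted carbon at terminal nitrogen path, 23%, and that at the transition state of the substituted carbon at substituted nitrogen path, 23%, are about the same. And how evenly do the two new bonds grow within each path? The synchronicity at the transition state of the substituted carbon at terminal nitrogen path, 0.95, is larger than that at the transition state of the substituted carbon at substituted nitrogen path, 0.86.

I turn to the two products. The reaction energy in electronic energy between the separate, relaxed molecules of the two sides at ωB97M-V/def2-TZVP//B3LYP-D3(BJ)/def2-SVP in the gas phase on the substituted carbon at substituted nitrogen path, -69.5 kcal/mol, is higher than that on the substituted carbon at terminal nitrogen path, -72.1 kcal/mol.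

I take one more look at the barriers, now with the energies of the geometry step. The barrier in electronic energy above the separated molecules at B3LYP-D3(BJ)/def2-SVP in the gas phase on the substituted carbon at terminal nitrogen path, 13.5 kcal/mol, and that on the substituted carbon at substituted nitrogen path, 13.6 kcal/mol, are about the same.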